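What does the transition state of the step `C=[N:2][O:1]C.N[CH2:5][NH2:4]>>[H]/[N:4]=[CH:5]\N.C[OH:1].C=[NH:2]` look like, and what does it cost?

Seeing the structures, the forecaster thought of one cyclic double hydrogen transfer coupled to cleavage of the weak nitrogen-oxygen bond. Before we follow that thought further, let us read what is drawn. Partner A is `N[CH2:5][NH2:4]`, which bears H5, N4, C5 and H4, and partner B is `C=[N:2][O:1]C`, which bears O1 and N2. Two bonds form, H5-N2 and H4-O1. Three break, C5-H5, N4-H4 and O1-N2. C5-N4 rises to a double bond. The reacting atoms H5, C5, N4, H4, O1 and N2 form a ring of six atoms at the transition state, and the products are `[H]/N=C\N`, `CO` and `C=N`.

Now back to the forecaster. The forecaster expected H5 to travel as a hydride-like hydrogen from C5 to N2. It reasoned that the large driving force should pull the transition state toward the reactant side. It argued that O1-N2 would have to stretch substantially before N2 became basic enough to accept H5 (a mistaken appeal to basicity, since a hydride acceptor must be electrophilic), and that this would keep the transition state from being truly early. The forecaster concluded that the transition state would be central. The forecaster reasoned that hydride transfer from carbon to nitrogen in a cyclic array would carry an intrinsic cost, and that three bonding changes would have to be synchronised. It inferred the height of the barrier from those two demands. The forecaster pictured H5-N2 at the transition state as noticeably longer than a normal nitrogen-hydrogen bond. It pictured O1-N2 as stretched beyond its normal length but not severed.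

Let us now walk through the calculation, taking the questions in the order you would ask them. Is there an intermediate on the way? In the calculation, the path has a single stage.

Start with the hydrogen arriving on N2. The optimised structure has an H5-N2 distance of 1.20 Å at the transition state, and the path ends with an H5-N2 distance of 1.04 Å at the product end of the path. The blind forecast of 1.35 Å for H5-N2 at the transition state was 0.15 Å too long.

Now look at the link between the two atoms of partner B. The path runs from an O1-N2 distance of 1.38 Å at the reactant end of the path to an O1-N2 distance of 1.84 Å at the transition state. The forecast of 1.75 Å for O1-N2 was 0.09 Å too short, which counts as a hit.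

The carbon end of the first transfer shows a C5-H5 distance of 1.11 Å at the reactant end of the path and then a C5-H5 distance of 1.35 Å at the transition state. For H4, the N4 side offers an N4-H4 distance of 1.02 Å at the reactant end of the path and then an N4-H4 distance of 1.03 Å at the transition state. On the O1 side stand an H4-O1 distance of 2.03 Å and an H4-O1 distance of 1.00 Å at the product end of the path.

Distances alone leave one thing open, so we need a second measure. The bond orders are of Wiberg's kind, in the IAO basis and the charges are IAO charges, at B3LYP-D3(BJ)/def2-SVP. With that in hand, we can ask how far each bond has come. The saddle point carries H5-N2 with a bond order of 0.54 at the transition state, C5-H5 with a bond order of 0.39 and O1-N2 with a bond order of 0.53. It also carries H4-O1 with a bond order of 0.05, N4-H4 with a bond order of 0.85 and C5-N4 with a bond order of 1.16. H5-N2 has covered 64% of the way to its product bond order, and C5-H5 has covered 59% of the way to its product bond order. O1-N2 has covered 50% of the way to its product bond order. N4-H4 has covered 7% of the way to its product bond order, and H4-O1 has covered 4% of the way to its product bond order. The several forming and breaking bonds have made 37% of their change in bond order on average. The blind forecast that the transition state would be central does not hold: the transition state is early.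

The transfer of H4 involves two bonds: along the path N4-H4 and H4-O1 change together. Along the path N4-H4 lags behind H5-N2.

What about electrons moving between the partners? Partner A has given up 0.52 e of charge at the transition state, and partner B has taken up 0.52 e of charge at the transition state. The frontier orbitals of that pairing are the HOMO of partner A at -6.2 eV at B3LYP-D3(BJ)/def2-SVP and the LUMO of partner B at -0.3 eV at B3LYP-D3(BJ)/def2-SVP. The gap from the HOMO of partner A to the LUMO of partner B at B3LYP-D3(BJ)/def2-SVP, 5.9 eV, is smaller than the gap from the HOMO of partner B to the LUMO of partner A at B3LYP-D3(BJ)/def2-SVP, 8.5 eV.

Now for what the step costs. The level is ωB97M-V/def2-TZVP//B3LYP-D3(BJ)/def2-SVP in the gas phase and the energies are given in electronic energy, unless something else is named; a barrier is counted from the complex of the two partners. Which partner pays for the change of shape? The electronic distortion energy of partner A at B3LYP-D3(BJ)/def2-SVP in the gas phase, 24.6 kcal/mol, is smaller than that of partner B, 48.0 kcal/mol. What the distorted partners get back from each other is an electronic interaction energy of -16.9 kcal/mol between the two distorted partners at the transition state at B3LYP-D3(BJ)/def2-SVP in the gas phase. The 24.6 kcal/mol of electronic energy to distort partner A, the 48.0 kcal/mol of electronic energy to distort partner B and the electronic interaction energy of -16.9 kcal/mol between them add up to the barrier of 55.7 kcal/mol in electronic energy above the separated molecules at B3LYP-D3(BJ)/def2-SVP in the gas phase.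

From end to end, the step has a reaction energy of -31.9 kcal/mol in electronic energy between the minima at the two ends of the path at ωB97M-V/def2-TZVP//B3LYP-D3(BJ)/def2-SVP in the gas phase. The height you asked about is a barrier in electronic energy above the complex of the two partners at ωB97M-V/def2-TZVP//B3LYP-D3(BJ)/def2-SVP in the gas phase that comes to 74.0 kcal/mol. The blind forecast of 31.0 kcal/mol for the barrier in electronic energy above the complex of the two partners at ωB97M-V/def2-TZVP//B3LYP-D3(BJ)/def2-SVP in the gas phase was 43.0 kcal/mol too low.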